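`COC(=O)[C:5](/[CH:2]=[N:4]/c1ccco1)=[N+:9]=[N-:3]`

C5 carries a methyl ester group and is also the carbon of a diazo group: as drawn, it is double-bonded to N9, and N9 is double-bonded to the end nitrogen N3, with a formal plus on N9 and a formal minus on N3. The other group on C5 is the CH carbon C2, which is double-bonded to the imine nitrogen N4, so an imine stands right next to the diazo carbon. N4 bears a furan ring, attached through the ring carbon next to the furan oxygen. The step as drawn is `COC(=O)[C:5](/[CH:2]=[N:4]/c1ccco1)=[N+:9]=[N-:3]>>COC(=O)[c:5]1[cH:2][n:4](-c2ccco2)[n:3][n:9]1`.

Follow the chain N3, N9, C5, C2, N4 in the reactant: it is open, with N3 at one end and N4 at the other. The product joins those two ends, and a five-membered ring closes, a triazole with three nitrogens and two carbons. Nothing comes in and nothing leaves, so reactant and product are isomers and this is a ring closure within one molecule. Counting neighbours makes the change plain. N3 has one neighbour in the reactant, N9, and two in the product, N9 and N4. N4 has two neighbours in the reactant, C2 and the furan carbon, and three in the product, where it holds C2, N3 and the furan carbon. The substituents stay where they were: the ester group on C5, the hydrogen on C2, and the furan ring on N4, which is now a ring nitrogen. The formal charges on N9 and N3 are gone from the drawing of the product, a neutral structure with none. How high is the barrier to joining N3 and N4?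

Each number in a solvent rests on single points at the gas-phase geometries, in electronic energy at B3LYP-D3(BJ)/def2-SVP, and is set against the gas phase; the barrier is counted from the minimum at the reactant end of the path; up to 0.5 kcal/mol counts as about the same. The calculation finds a barrier of 9.6 kcal/mol in the gas phase for this ring closure. For acetonitrile, the conductor-like model raises the barrier by 0.3 kcal/mol; SMD lowers it by 0.4 kcal/mol: both count as about the same as in the gas phase. For toluene, the conductor-like model raises the barrier by 0.1 kcal/mol; SMD lowers it by 0.6 kcal/mol: the first counts as about the same as in the gas phase. Between the two solvents in the conductor-like model the barrier differs by 0.2 kcal/mol, which counts as about the same. By charge is meant the IAO charge.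

The labelled atoms are C2, C5, N3, N4 and N9, the atoms of the triazole ring as drawn: N4-N3 forms, C2-C5 gains double-bond character, N4-C2 and C5-N9 drop to single bonds, and N9-N3 changes as well. The labelled atoms bear 0.33 e less charge, whatever its sign, at the transition state than at the reactant end of the path. Of every 100 steps computed alike whose labelled atoms bear over 0.10 e less charge, signs aside, at the transition state, acetonitrile in the conductor-like model lowers the barrier in 31, leaves it about the same in 36 and raises it in 33: this step is one of the 36 with about the same barrier; in SMD acetonitrile leaves this step's barrier about the same.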